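Two bonds must form in `C=CC[N+:2](=[CH2:6])[O-:4].C=CC[CH:9]=[CH2:7]>>C=CC[N:2]1[CH2:6][CH2:7][C@H:9](CC=C)[O:4]1`: C6-C7 and O4-C9. Nothing has to be broken outright. C6-N2 drops to a single bond, and C7-C9 drops to a single bond.

What does each molecule bring to these changes? The nitrone `C=CC[N+:2](=[CH2:6])[O-:4]` has N2 at its centre, with a formal positive charge, an allyl group, a double bond to the methylene end C6, and a single bond to O4, which bears a formal negative charge. The other molecule, `C=CC[CH:9]=[CH2:7]`, is a chain of five carbons with an alkene at each end. One of those alkenes reacts: C9 and C7, where C7 is the methylene end and C9 is the inner carbon, bonded to the central methylene group of the chain.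

Which end meets which? The drawn product settles it: the methylene end C6 joins the methylene end C7, and O4 joins C9, the alkene carbon that holds the rest of the chain.

What stands at the end of the step? The product `C=CC[N:2]1[CH2:6][CH2:7][C@H:9](CC=C)[O:4]1` is a saturated five-membered ring, running N2, C6, C7, C9, O4 and back to N2. The formal charges of the nitrone are gone, and N2 is a neutral nitrogen with three single bonds: to C6, to O4 and to its allyl group. C9 is a stereocentre as drawn, bearing hydrogen, O4, C7 and an allyl group. The two allyl groups are substituents on the ring and keep their alkenes as drawn.

What lies between these structures? At the saddle point of this step the reacting atoms form a ring of five atoms, and the shape is exo.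

How high is the barrier to that saddle point? No structure was relaxed in a solvent: each number there rests on single points at the gas-phase geometries and is set against the gas phase; energies are electronic, at B3LYP-D3(BJ)/def2-SVP, the barrier counted from the complex of the two partners; 0.5 kcal/mol or less counts as about the same. The calculation gives a barrier of 11.5 kcal/mol in the gas phase.

For acetonitrile, the conductor-like model raises the barrier by 1.3 kcal/mol; SMD raises it by 0.7 kcal/mol. For toluene, the conductor-like model raises the barrier by 0.7 kcal/mol; SMD raises it by 0.3 kcal/mol: the second counts as about the same as in the gas phase. Of the two solvents in the conductor-like model, acetonitrile gives the higher barrier, by 0.6 kcal/mol.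

By charge is meant the IAO charge. The labelled atoms are N2 and O4 of the nitrone, its methylene carbon C6, and the alkene carbons C7 and C9; at them C6-C7 and O4-C9 form, and C6-N2 and C7-C9 drop to single bonds. At the transition state the labelled atoms bear 0.27 e less charge, signs aside, than at the reactant end of the path. In every 100 steps computed alike whose labelled atoms bear over 0.10 e less charge, signs aside, at the transition state, acetonitrile in the conductor-like model lowers the barrier in 31, raises it in 33 and leaves it about the same in 36: this step belongs to the 33 with the higher barrier; in SMD acetonitrile raises this step's barrier.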